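Rings first. A benzene ring and the five-membered ring of a fused pair, joined by one single bond, form the core of `C1CN(CCN1C)c1c2c(nc(C)n1)[n:2]([c:9](-[c:5]1[cH:4]ccc[c:1]1[Cl:8])[n:6]2)[C@H:3](C)CO`, molecule A; the partner in that fused pair is a six-membered ring holding two nitrogens. In `[CH2:16]1C([n:10]2[c:11]([n:17]c3cc(c(cc23)F)F)-[c:13]2[c:15]([C:12]#N)ncn[cH:18]2)C1`, molecule B, a six-membered ring with two nitrogens is joined by one single bond to the five-membered ring of a fused pair, whose partner is a benzene ring carrying two fluorines. Each shows a rotation about the bond between two aromatic rings, through the plane. In both, the axis runs from a ring carbon to the carbon sitting between the two nitrogens of the five-membered ring. The neural network potential OrbMol v2 yielded geometries and energies. Around C5-C9 of molecule A, C1 bears a chlorine, C4 bears a hydrogen, N2 bears a branched alkyl carbon and N6 is bare. Of the four atoms beside the axis of molecule B, N10 bears a branched alkyl carbon, N17 is bare, C15 bears a cyano group and C18 bears a hydrogen. The pattern of edges is the same in both drawings. The difference lies in what occupies them: a chlorine against a cyano group on the six-membered side, and an open-chain carbon carrying methyl and hydroxymethyl against a three-membered ring on the nitrogen.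

Each six-membered ring has to take its edges past those of the five-membered ring, and the drawing allows two pairings. Which one does the saddle of molecule A take? At the saddle point C1 of molecule A faces N6 and C4 faces N2. At the saddle point the twist about C5-C9 of molecule A comes to 6°; it is about 70° in the first minimum and about 85° in the second minimum. At the saddle point the torsion C1-C5-C9-N2 of molecule A comes to 173°. Where C1 of molecule A passes N6, the nearest approach is Cl8···N6 at 2.82 Å. Where C4 of molecule A passes N2, the nearest approach is H4···H3 at 1.70 Å. In the first minimum C5-C9 of molecule A is 1.48 Å, at the transition state 1.49 Å, in the second minimum 1.48 Å. In the first minimum the angle C5-C9-N2 of molecule A is 123°, at the saddle point 128°, in the second minimum 122°. Energies are gas-phase electronic energy, counted from the starting form. The computation shows a 13.3 kcal/mol barrier for molecule A, along with 12.2 kcal/mol for the reverse step of molecule A. Each barrier comes from one starting conformer only. The end of molecule A lies 1.1 kcal/mol above the start. The potential aims to copy ωB97M-V in def2-TZVPD.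

Now the same question for the other drawing: which pairing? At the transition state C15 of molecule B faces N17 and C18 faces N10. In the first minimum the twist of one ring against the other of molecule B is about 50°, at the saddle point 13°, in the second minimum about 50°. The torsion angle C15-C13-C11-N10 of molecule B is 164° in the transition state. Where C15 of molecule B passes N17, C12···N17 closes to 2.68 Å at the saddle. On the edge where C18 of molecule B faces N10, the closest contact at the transition state is H18···H16 at 2.28 Å. C13-C11 of molecule B is 1.47 Å at all three points. The angle C15-C13-C11 of molecule B moves from 126° through 121° in the transition structure to 123°. Here the path takes a climb of 8.1 kcal/mol to the saddle point for molecule B, set against 5.6 kcal/mol for the reverse step of molecule B. Each molecule has one located transition state here, and others may exist. The end of molecule B lies 2.5 kcal/mol above the start. Molecule B passes over a barrier 5.2 kcal/mol lower than that of molecule A. One last look at the drawings: molecule A carries a six-membered ring with two nitrogens on its fused pair, and molecule B carries two fluorines on its benzene ring. The molecules differ in more than the groups next to the axis.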